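`CC(C)O[C:2](=[O:9])[CH:4]=[C:1]=[O:5].FC(F)(F)[C:3]#[CH:7]>>CC(C)O[c:2]1[o:9][c:3](C(F)(F)F)[cH:7][c:1](=[O:5])[cH:4]1`

`FC(F)(F)[C:2]([CH:4]=[C:1]=[O:5])=[O:9].FC(F)(F)[C:3]#[CH:7]>>FC(F)(F)[c:2]1[cH:4][c:1](=[O:5])[cH:7][c:3](C(F)(F)F)[o:9]1`

The pair shown is made of two reactions of a single class: from left to right as drawn, a [4+2] cycloaddition of an alpha-oxoketene with an alkyne to a 4H-pyran-4-one each time.

Both reactions have the same alkyne on the left-hand side, with the triple bond C3-C7, a trifluoromethyl group on C3 and a hydrogen on C7. Beside it in both stands a ketene unit, with C1 double-bonded to O5 and to C4; C4 is joined to C2, the carbonyl carbon that bears O9. The right-hand side of the isopropoxy member and of the trifluoromethyl member is a single molecule with a six-membered ring. That ring runs through O9, C3, C7, C1, C4 and C2, with O5 outside it on C1. The new bonds in both members are O9-C3 and C1-C7, and these close the ring. No bond between two atoms is gone outright. O9-C2 drops to a single bond, C4-C1 drops to a single bond, C3-C7 is a double bond on the right-hand side, and C2-C4 rises to a double bond.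

The one group that is changed stands on C2: an isopropoxy group, bound through its oxygen, in the isopropoxy member, and a trifluoromethyl group in the trifluoromethyl member, whose product therefore carries such a group on both C2 and C3. On each side of each reaction, the changed group sits directly on an atom whose bonds change. It is next to O9, one end of the new bond O9-C3, and C4 stands between C2 and C1, one end of the new bond C1-C7.

Lower means further towards the negative; at 1.0 kcal/mol or less apart, two reaction energies are too close to call; right-hand side less left-hand side, taken between the separate, relaxed molecules of the two sides: that is either member's reaction energy; neither the kind of energy nor the level changes: each number is an electronic reaction energy at B3LYP-D3(BJ)/def2-SVP; reactants and products keep their gas-phase structures, and the solvent model is applied to these in a single-point calculation.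

In the gas phase, -51.8 kcal/mol is computed as the reaction energy of the isopropoxy member, -64.4 kcal/mol as that of the trifluoromethyl member; the two differ by 12.6 kcal/mol, with the trifluoromethyl member the lower.

Taken in a conductor-like polarizable continuum model of toluene, the reaction energy is -51.9 kcal/mol in the isopropoxy member's case and -63.5 kcal/mol in the trifluoromethyl member's; the difference comes to 11.6 kcal/mol, and the lower value belongs to the trifluoromethyl member.

The trifluoromethyl member's reaction energy less the isopropoxy member's equals the energy of an exchange on paper, in which the trifluoromethyl member's reaction runs forwards and the isopropoxy member's backwards.

Between the gas phase and the conductor-like model of toluene the shifts in reaction energy are -0.1 kcal/mol for the isopropoxy member, +0.9 kcal/mol for the trifluoromethyl member; the difference between the two changes by 1.0 kcal/mol, from -12.6 kcal/mol to -11.6 kcal/mol.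

For 333 pairs from 229 reactions of the class, a reaction energy shifts by 0.6 kcal/mol in the median, a difference by 0.2 kcal/mol (sizes only); eight in ten differences change by 0.5 kcal/mol at most; for the 217 pairs that can be ranked in the gas phase, the ranking in the conductor-like model of toluene is the same in 207, reversed in none and too close to call in 10; this pair is part of that count.

In the case of one more pair from this class, no correction is applied: the difference in the gas phase is taken over in the conductor-like model of toluene, and eight times out of ten that misses by 0.5 kcal/mol or less; in 207 of the 217 ranked pairs the lower member stays the same; for a single reaction energy the median shift is 0.6 kcal/mol, two times the difference's 0.2 kcal/mol or more; the accuracy of the continuum model is not what these counts test.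

This pair: a change of 1.0 kcal/mol in the difference, outside the 0.5 kcal/mol that covers eight pairs in ten; and the trifluoromethyl member keeps the lower reaction energy from the gas phase to the conductor-like model of toluene.

How often such an estimate holds was counted on some computed cases of the class; for further cases it may hold less often.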